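`CC(C)C[C:9]1([C:2](=O)[N-:4][Cl:5])CCC1`

Let me read the drawing. The molecule holds a four-membered ring of carbon atoms. C9 belongs to that ring, and it carries an isobutyl group and the carbonyl carbon C2. C2 is bonded to N4, and N4 bears the negative formal charge and the chlorine Cl5. Here is the step: `CC(C)C[C:9]1([C:2](=O)[N-:4][Cl:5])CCC1>>CC(C)C[C:9]1([N:4]=[C:2]=O)CCC1.[Cl-:5]`. On the right, N4 sits on C9, C2 stands between N4 and the oxygen, and Cl5 has left as a chloride ion. C9-N4 forms. C9-C2 breaks. N4-Cl5 breaks. C2-N4 rises to a double bond.

As drawn, from left to right, this step is a Hofmann rearrangement of an N-haloamide anion to an isocyanate and a halide ion.

So one saddle point lies between these two ends. How high is it? Which number do I call the barrier? What becomes of that number when I change the kind of energy? And what becomes of it when I change the level?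

I fix the convention now: unless the sentence names something else, read every energy as electronic energy at ωB97M-V/def2-TZVP on geometries from B3LYP-D3(BJ)/ma-def2-SVP (with p functions on hydrogen) in a conductor-like polarizable continuum model of water and every barrier as measured from the reactant at its lowest located minimum; the geometries were optimised in that medium too.

I start with the electronic energy. The saddle point stands at a barrier of 20.3 kcal/mol at ωB97M-V/def2-TZVP//B3LYP-D3(BJ)/ma-def2-SVP (with p functions on hydrogen) in a conductor-like polarizable continuum model of water, in electronic energy, above the reactant at its lowest located minimum.

The next rung of my ladder carries a barrier of 18.6 kcal/mol at ωB97M-V/def2-TZVP//B3LYP-D3(BJ)/ma-def2-SVP (with p functions on hydrogen) in a conductor-like polarizable continuum model of water, in electronic energy with zero-point energy, above the reactant at its lowest located minimum.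

Now enthalpy. The enthalpy of activation is the difference in enthalpy between the saddle point and the reactant. For this step I write down a barrier of 19.0 kcal/mol at ωB97M-V/def2-TZVP//B3LYP-D3(BJ)/ma-def2-SVP (with p functions on hydrogen) in a conductor-like polarizable continuum model of water, in enthalpy, above the reactant at its lowest located minimum.

Free energy is my next rung. The harmonic treatment arrives at a barrier of 17.9 kcal/mol at ωB97M-V/def2-TZVP//B3LYP-D3(BJ)/ma-def2-SVP (with p functions on hydrogen) in a conductor-like polarizable continuum model of water, in free energy (harmonic, 1 atm), above the reactant at its lowest located minimum. Then I take the low modes after Grimme. That treatment brings a barrier of 18.1 kcal/mol at ωB97M-V/def2-TZVP//B3LYP-D3(BJ)/ma-def2-SVP (with p functions on hydrogen) in a conductor-like polarizable continuum model of water, in free energy (low modes after Grimme, 1 atm), above the reactant at its lowest located minimum.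

The standard state is the last thing on this ladder. I switch it and go through both treatments again. The harmonic one gives a barrier of 17.9 kcal/mol at ωB97M-V/def2-TZVP//B3LYP-D3(BJ)/ma-def2-SVP (with p functions on hydrogen) in a conductor-like polarizable continuum model of water, in free energy (harmonic, 1 M), above the reactant at its lowest located minimum. The Grimme one gives a barrier of 18.1 kcal/mol at ωB97M-V/def2-TZVP//B3LYP-D3(BJ)/ma-def2-SVP (with p functions on hydrogen) in a conductor-like polarizable continuum model of water, in free energy (low modes after Grimme, 1 M), above the reactant at its lowest located minimum.

The same ladder exists at the level of the geometries. There, the barrier, counted from the reactant at its lowest located minimum, falls by 1.7 kcal/mol when electronic energy with zero-point energy takes the place of electronic energy at B3LYP-D3(BJ)/ma-def2-SVP (with p functions on hydrogen) in a conductor-like polarizable continuum model of water. On the enthalpy rung, the barrier, counted from the reactant at its lowest located minimum, falls by 1.3 kcal/mol when enthalpy takes the place of electronic energy at B3LYP-D3(BJ)/ma-def2-SVP (with p functions on hydrogen) in a conductor-like polarizable continuum model of water. On the free-energy rung, the barrier, counted from the reactant at its lowest located minimum, falls by 2.4 kcal/mol when free energy (harmonic, 1 atm) takes the place of electronic energy at B3LYP-D3(BJ)/ma-def2-SVP (with p functions on hydrogen) in a conductor-like polarizable continuum model of water.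

Now I hold the geometries still and change the level.

On the geometries optimised at B3LYP-D3(BJ)/ma-def2-SVP (with p functions on hydrogen), the saddle point's and those of the minima on both sides, the barrier in electronic energy above the reactant at its lowest located minimum in a conductor-like polarizable continuum model of water comes to 13.0 kcal/mol at B3LYP-D3(BJ)/ma-def2-SVP (with p functions on hydrogen), 20.5 kcal/mol at M06-2X/def2-TZVP, 18.3 kcal/mol at PBE0-D3(BJ)/def2-TZVP and 20.3 kcal/mol at ωB97M-V/def2-TZVP.

One thing remains: where the step leads. The path ends with a -48.6 kcal/mol reaction energy at B3LYP-D3(BJ)/ma-def2-SVP (with p functions on hydrogen) in a conductor-like polarizable continuum model of water, in electronic energy, between the minima at the two ends of the path. It also shows a -40.1 kcal/mol reaction energy at ωB97M-V/def2-TZVP//B3LYP-D3(BJ)/ma-def2-SVP (with p functions on hydrogen) in a conductor-like polarizable continuum model of water, in electronic energy, between the minima at the two ends of the path.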